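Notes to self, two reactions: `C1C[N+:2]([O-:8])=[CH:4]C1.N#CC[C:5]#[CH:9]>>N#CC[C:5]1=[CH:9][C@H:4]2CCC[N:2]2[O:8]1` and `C1C[N+:2]([O-:8])=[CH:4]C1.c1coc([C:5]#[CH:9])n1>>c1coc([C:5]2=[CH:9][C@H:4]3CCC[N:2]3[O:8]2)n1`.

Taken from left to right as drawn, the one reaction is a 1,3-dipolar cycloaddition of a nitrone to an alkyne and so is the other.

The single change between the two is the group on C5: cyanomethyl in the cyanomethyl member, oxazol-2-yl in the oxazol-2-yl member. Left-hand side of each: the same cyclic nitrone, N2 sitting in a ring of five atoms, double-bonded to C4 and carrying O8, with a formal plus on N2 and a formal minus on O8; beside it a terminal alkyne, C5 triple-bonded to C9, where C9 carries a hydrogen and C5 carries the group. Right-hand side of each: one molecule, two rings sharing the C4-N2 bond. The new ring has five atoms: N2, O8, C5, C9, C4. C4-C9 forms and O8-C5 forms. C4-N2 drops to a single bond, and C9-C5 drops to a double bond. The formal charges on N2 and O8 are gone, and C4 is now a stereocentre. The changed group sits directly on C5, an atom whose bonds change: an alkyne carbon on the left, a ring carbon bonded to O8 on the right. In the cyanomethyl member a methylene carbon is the attached atom, with the cyano group one atom further off; in the oxazol-2-yl member it is the ring carbon between the oxazole oxygen and nitrogen.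

Reaction energies are ranked with their signs, the more negative being the lower, and not ranked at 1.0 kcal/mol or less apart; both reaction energies are defined alike: the difference between the separate, relaxed molecules of the two sides, with the left-hand side subtracted; the level B3LYP-D3(BJ)/def2-SVP and electronic energy are common to the four reaction energies; structures are not part of the comparison: reactants and products are the gas-phase ones in both media.

The cyanomethyl member has a reaction energy of -53.4 kcal/mol in the gas phase, the oxazol-2-yl member one of -51.1 kcal/mol: the cyanomethyl member is lower in reaction energy by 2.3 kcal/mol.

The reaction energies in a conductor-like polarizable continuum model of acetonitrile are -47.2 kcal/mol (the cyanomethyl member) and -45.7 kcal/mol (the oxazol-2-yl member), so that the cyanomethyl member lies 1.5 kcal/mol lower.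

The difference, the oxazol-2-yl member's reaction energy less the cyanomethyl member's, is what a formal exchange would cost or give: the oxazol-2-yl member's reaction forwards together with the cyanomethyl member's backwards.

Putting the conductor-like model of acetonitrile in place of the gas phase shifts the cyanomethyl member's reaction energy by +6.2 kcal/mol and the oxazol-2-yl member's by +5.4 kcal/mol; the difference was +2.3 kcal/mol and becomes +1.5 kcal/mol: a change of 0.8 kcal/mol.

The count for this class covers 301 pairs built from 307 reactions: this change of medium shifts a reaction energy by 5.4 kcal/mol and the difference within a pair by 0.4 kcal/mol, median sizes; in eight pairs out of ten the difference changes by at most 1.0 kcal/mol; for the 193 pairs that can be ranked in the gas phase, the ranking in the conductor-like model of acetonitrile is the same in 174, reversed in none and too close to call in 19; that count includes this pair.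

For one more pair from the class, carry the difference in the gas phase over unchanged; eight times out of ten the difference in the conductor-like model of acetonitrile lies within 1.0 kcal/mol of that; of the 193 ranked pairs the ranking survives in 174; one reaction energy alone shifts by 5.4 kcal/mol in the median, at least double the 0.4 kcal/mol of a difference; the accuracy of the continuum model is not what these counts test.

In this pair the difference changes by 0.8 kcal/mol, within the rule's 1.0 kcal/mol; the ranking is the same both times: the cyanomethyl member lies lower in the gas phase and in the conductor-like model of acetonitrile.

How often such an estimate holds was counted on some computed cases of the class; for further cases it may hold less often.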